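Bonds to keep straight in `C=CC[N+:6](=[CH2:3])[O-:8].CC(=O)N[C:2](C)=[CH2:4]>>C=CC[N:6]1[CH2:3][C@@:2](C)(NC(C)=O)[CH2:4][O:8]1`: C3-C2 forms and O8-C4 forms. That makes two new bonds. C3-N6 drops to a single bond, and C2-C4 drops to a single bond.

Reading the left side: N6 carries the allyl chain, has a double bond to C3, and is joined to O8. N6 bears the formal positive charge and O8 the formal negative one. On the other partner, C2 carries a methyl group and the nitrogen of the acetamide, and C4 is the methylene end of the double bond. So the new links run from the methylene carbon C3 to the substituted carbon C2, and from the oxygen O8 to the methylene carbon C4. The product ring, as drawn, has five atoms: N6, C3, C2, C4 and O8. The double bond of the allyl chain stays untouched.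

The step drawn here, read from left to right, is a 1,3-dipolar cycloaddition of a nitrone to an alkene.

The saddle point and the minima on both sides were optimised at B3LYP-D3(BJ)/def2-SVP, and every other level here is a single point on those geometries. At the saddle point the reacting atoms form a ring of five atoms, and the shape is exo. Endo and exo go by the alkene's methyl group here, and not by its amide group.

Open questions for later me: how high is the barrier at the geometry's own level, what does each other level give, and how far apart are they?

What follows is electronic energy at B3LYP-D3(BJ)/def2-SVP in the gas phase, with each barrier counted from the complex of the two partners, wherever nothing else is named. The geometry's own level has a 22.1 kcal/mol barrier above the complex of the two partners, in electronic energy at B3LYP-D3(BJ)/def2-SVP in the gas phase. The first single point brings a 20.0 kcal/mol barrier above the complex of the two partners, in electronic energy at PBE0-D3(BJ)/def2-SVP//B3LYP-D3(BJ)/def2-SVP in the gas phase. Next comes a 24.4 kcal/mol barrier above the complex of the two partners, in electronic energy at ωB97X-D/6-311+G(d,p)//B3LYP-D3(BJ)/def2-SVP in the gas phase. The last single point gives a 25.9 kcal/mol barrier above the complex of the two partners, in electronic energy at ωB97X-D/def2-TZVP//B3LYP-D3(BJ)/def2-SVP in the gas phase.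

Now the two ends of the path, in the same order of levels. The geometry's own level has a -14.0 kcal/mol reaction energy between the minima at the two ends of the path, in electronic energy at B3LYP-D3(BJ)/def2-SVP in the gas phase. The first single point brings a -22.0 kcal/mol reaction energy between the minima at the two ends of the path, in electronic energy at PBE0-D3(BJ)/def2-SVP//B3LYP-D3(BJ)/def2-SVP in the gas phase. Next comes a -19.5 kcal/mol reaction energy between the minima at the two ends of the path, in electronic energy at ωB97X-D/6-311+G(d,p)//B3LYP-D3(BJ)/def2-SVP in the gas phase. The last single point gives a -18.6 kcal/mol reaction energy between the minima at the two ends of the path, in electronic energy at ωB97X-D/def2-TZVP//B3LYP-D3(BJ)/def2-SVP in the gas phase.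

Back to the barrier, with each level set against the geometry's own. Taking the first single point, from B3LYP-D3(BJ)/def2-SVP to PBE0-D3(BJ)/def2-SVP//B3LYP-D3(BJ)/def2-SVP the barrier, counted from the complex of the two partners, falls by 2.1 kcal/mol; both barriers are in electronic energy in the gas phase. For the next level, from B3LYP-D3(BJ)/def2-SVP to ωB97X-D/6-311+G(d,p)//B3LYP-D3(BJ)/def2-SVP the barrier, counted from the complex of the two partners, rises by 2.3 kcal/mol; both barriers are in electronic energy in the gas phase. And for the last one, from B3LYP-D3(BJ)/def2-SVP to ωB97X-D/def2-TZVP//B3LYP-D3(BJ)/def2-SVP the barrier, counted from the complex of the two partners, rises by 3.8 kcal/mol; both barriers are in electronic energy in the gas phase.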